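`CC[C@@:9]1(c2ccco2)[CH2:2][C:8](=O)[O:4]1>>CC[C:9](c1ccco1)=[CH2:2].O=[C:8]=[O:4]`

`CC[C@@:9]1(C2CC2)[CH2:2][C:8](=O)[O:4]1>>CC[C:9](C1CC1)=[CH2:2].O=[C:8]=[O:4]`

The two reactions drawn here belong to one class: read from left to right, each is a loss of carbon dioxide from a beta-lactone ([2+2] cycloreversion to an alkene).

The single change between the two structures is the group on C9: the 2-furyl member carries a 2-furyl group on that atom, and the cyclopropyl member carries a cyclopropyl group. The rest of the drawing is common to both. Each reactant is a lactone built on a four-membered ring of three carbons and one oxygen. Around that ring, C9 is bonded to the methylene carbon C2, C2 to the carbonyl carbon C8, C8 to the ring oxygen O4, and O4 back to C9. Outside the ring, C9 also bears an ethyl group, and C8 bears its carbonyl oxygen. In both reactions C2-C8 breaks and C9-O4 breaks, and the drawing has no bond forming between atoms that were apart. C2-C9 rises to a double bond, and O4-C8 rises to a double bond. The changed group therefore stands directly on a reacting atom, at the ring carbon that gives up O4. The products are carbon dioxide, made of C8, O4 and the carbonyl oxygen, and an alkene with C2 as its methylene end and with C9 bearing the ethyl group and the changed group.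

Either member's barrier starts from the reactant at its lowest located minimum; gaps of 1.0 kcal/mol or less are left uncalled; the kind of energy and the level stay the same throughout: electronic energy, at B3LYP-D3(BJ)/def2-SVP; one set of geometries, from the gas phase, serves both media.

In the gas phase one finds a barrier of 25.3 kcal/mol for the 2-furyl member and of 31.4 kcal/mol for the cyclopropyl member, a gap of 6.1 kcal/mol with the 2-furyl member as the lower.

In a conductor-like polarizable continuum model of acetonitrile the calculation gives 15.9 kcal/mol for the 2-furyl member and 23.8 kcal/mol for the cyclopropyl member; the gap is 7.9 kcal/mol, and the lower barrier is the 2-furyl member's.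

The 2-furyl member's barrier moves by -9.4 kcal/mol from the gas phase to the conductor-like model of acetonitrile, the cyclopropyl member's by -7.6 kcal/mol; the cyclopropyl member's barrier less the 2-furyl member's makes a gap of +6.1 kcal/mol before the change and of +7.9 kcal/mol after, a move of 1.8 kcal/mol.

Over 196 counted pairs, made of 106 reactions of this class, 4.3 kcal/mol is the median size of a barrier's move and 1.4 kcal/mol that of a gap's; eight of ten gaps move by 3.1 kcal/mol or less; the order that is called in the gas phase, in 151 pairs, stands in the conductor-like model of acetonitrile in 140, is turned round in none and is too close to call in 11; this pair is one of those counted.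

With a further pair of the class in view, the gap in the conductor-like model of acetonitrile is usually found within 3.1 kcal/mol of the gap in the gas phase; a barrier by itself moves by 4.3 kcal/mol in the median, at least twice as far as a gap (1.4 kcal/mol); how true the continuum model is lies outside these numbers.

Here the gap moves by 1.8 kcal/mol and so lies within the 3.1 kcal/mol that eight of ten keep; the pair's order holds: the 2-furyl member has the lower barrier in the gas phase and in the conductor-like model of acetonitrile.

How often such an estimate holds was counted on some computed cases of the class; for further cases it may hold less often.

Outside that comparison, on the same geometries, the more reliable ωB97M-V/def2-TZVP gives gas-phase barriers of 33.3 kcal/mol for the 2-furyl member and 35.6 kcal/mol for the cyclopropyl member.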